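`COC(=O)c1cc[c:4](-[c:9]2[n:8][o:2][c:7](=O)[o:5]2)cc1`

Which bonds have to be made and broken here, among C4-N8, C4-C9, N8-O2 and C7-O5? The step as drawn: `COC(=O)c1cc[c:4](-[c:9]2[n:8][o:2][c:7](=O)[o:5]2)cc1>>COC(=O)c1cc[c:4]([N:8]=[C:9]=[O:5])cc1.O=[C:7]=[O:2]`.

As drawn, from left to right, this step is a loss of carbon dioxide from a dioxazolone to an isocyanate (the Lossen type).

The left side is one molecule, `COC(=O)c1cc[c:4](-[c:9]2[n:8][o:2][c:7](=O)[o:5]2)cc1`. A benzene ring carries the methyl ester group on one carbon and, para to it, a five-membered dioxazolone ring. Within that ring, C9 is doubly bonded to N8 and singly bonded to O5. N8 is singly bonded to O2, and C7 sits between O2 and O5. C7 also carries a carbonyl oxygen outside the ring, with no label. C9 links the ring to the benzene carbon C4, whose two other neighbours are benzene carbons bearing hydrogen. C9, N8 and C7 carry no hydrogen.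

The right side has two molecules: the isocyanate `COC(=O)c1cc[c:4]([N:8]=[C:9]=[O:5])cc1` and carbon dioxide, `O=[C:7]=[O:2]`. In the isocyanate, C4 bears N8, N8 is doubly bonded to C9, and C9 is doubly bonded to O5. In carbon dioxide, C7 is doubly bonded to O2 and to the unlabelled oxygen.

Comparing the two sides, C4-N8 is the one new bond. Three bonds are gone: C4-C9, N8-O2 and C7-O5. C4 passes from C9 to N8. Breaking N8-O2 and C7-O5 cuts the ring in two places, separating the C7 fragment from the N8-C9-O5 chain. C9-O5 rises to a double bond. O2-C7 also rises to a double bond.

A reaction energy is the difference between the separate, relaxed molecules of the two sides; electronic energies in the gas phase are used throughout; the two levels differ in how the energy is computed, not in the structures: the geometries are those of B3LYP-D3(BJ)/def2-SVP. From M06-2X/def2-TZVP to ωB97M-V/def2-TZVP this step's reaction energy goes from -40.7 kcal/mol to -39.1 kcal/mol: the reaction energy shifts by +1.6 kcal/mol. In this class, with 256 steps counted, the shift has a median of +1.6 kcal/mol, eight of ten from +1.4 kcal/mol to +1.9 kcal/mol; this step is among those counted and lies inside that span. Given a further step of the class, add 1.6 kcal/mol to its reaction energy at M06-2X/def2-TZVP to estimate the one at ωB97M-V/def2-TZVP; 0.3 kcal/mol is the margin, that span's farthest reach from its median; the margin tells how well the one level can stand in for the other in this class, not how accurate either is. Worked on this step, -40.7 kcal/mol plus 1.6 kcal/mol makes -39.1 kcal/mol: the value at ωB97M-V/def2-TZVP, to the tenth.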